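`C=CC[N:4]=[N+:1]=[N-:6].CC(=O)[C:7](C)=[CH2:9]`

The acetyl group and a methyl group both sit on C7, one end of the double bond of `[CH2:9]=[C:7](C)C(C)=O`, while the other end, C9, is a methylene end that bears only hydrogen. In `C=CC[N:4]=[N+:1]=[N-:6]` the allyl group sits on N4, N1 is the central nitrogen, and N6 is the terminal nitrogen with no group on it. The reaction as drawn is `C=CC[N:4]=[N+:1]=[N-:6].CC(=O)[C:7](C)=[CH2:9]>>C=CC[N:4]1[N:1]=[N:6][CH2:9][C@:7]1(C)C(C)=O`. Two bonds form, N4-C7 and N6-C9, and they join the azide across the double bond. The product `C=CC[N:4]1[N:1]=[N:6][CH2:9][C@:7]1(C)C(C)=O` holds a ring of five atoms, and its C7 is bonded to N4, C9, the methyl group and the acetyl group.

The second member has `C[N:4]=[N+:1]=[N-:6]` in place of that azide, with a methyl group on N4. The change sits directly on a reacting atom: N4 gains a bond to C7, and the varied group is attached to N4 through a carbon atom in both members.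

From these structures one would expect the azide to be electronically almost the same in both members, since both groups would attach to N4 through a saturated carbon and neither would conjugate with the azide. The forecaster reasoned that the vinyl end of the allyl group would withdraw slightly more than a methyl group and would raise the barrier slightly. It reasoned that the allyl chain could fold back over the groups on C7 and would lower the barrier by a comparable amount through dispersion contact. The forecaster concluded that these effects would cancel almost completely, with two barriers about the same and no reliable order between them.

Energies are given in electronic energy at ωB97M-V/def2-TZVP//B3LYP-D3(BJ)/def2-SVP in the gas phase and a barrier is counted from the separated molecules, unless something else is named. The blind forecast that the two barriers would come out about the same does not hold: the barrier in electronic energy above the separated molecules at ωB97M-V/def2-TZVP//B3LYP-D3(BJ)/def2-SVP in the gas phase for the methyl member, 17.0 kcal/mol, is lower than that for the allyl member, 18.2 kcal/mol. On the size of that gap, the blind forecast of 0.3 kcal/mol for the gap between the two barriers in electronic energy above the separated molecules at ωB97M-V/def2-TZVP//B3LYP-D3(BJ)/def2-SVP in the gas phase came out 0.9 kcal/mol too small. In the calculation, the barrier in electronic energy above the separated molecules at ωB97M-V/def2-TZVP//B3LYP-D3(BJ)/def2-SVP in the gas phase of the allyl member lies 1.2 kcal/mol above that of the methyl member.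

Each member's transition state comes next. In each member it is s-trans: the oxygen of the carbonyl group on C7 lies on the side of its bond to C7 away from the double bond C7-C9, and the reacting atoms form a ring of five atoms. By bond order is meant the Wiberg bond order in the IAO basis, at B3LYP-D3(BJ)/def2-SVP. The transition state is early in both members. N4-C7 stands on the atom that carries the varied group, and N6-C9 stands at the other end of the azide. For these two forming bonds, the two members are about the same in the mean share of their change in bond order that the two forming bonds have made, the share of its change in bond order that N4-C7 has made, the share of its change in bond order that N6-C9 has made and the synchronicity, all at the transition state.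

The step ends at the products, where the reaction energy in electronic energy between the separate, relaxed molecules of the two sides at ωB97M-V/def2-TZVP//B3LYP-D3(BJ)/def2-SVP in the gas phase for the allyl member, -28.4 kcal/mol, is higher than that for the methyl member, -29.7 kcal/mol. Another pair of barriers closes the comparison: the barrier in electronic energy above the separated molecules at B3LYP-D3(BJ)/def2-SVP in the gas phase for the methyl member, 10.7 kcal/mol, and that for the allyl member, 10.7 kcal/mol, are about the same.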